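`C[Se@@:3](=[O:4])[C@H:7]1C(=O)CCC[CH2:9]1`

Selenium elimination pair, notes for later. Se3 carries a methyl group, the oxygen O4 and the carbon C7 in both reactants, and C9, next to C7, bears the hydrogen H9. The 2-oxocyclohexyl member, `C[Se@@:3](=[O:4])[C@@H:7]1[CH2:9]CCCC1=O`, has C7 and C9 in a six-membered ring, and the ketone carbon stands directly on C7. The cyclobutyl member, `C[Se@@](=O)C1CCC1`, has C7 and C9 in a four-membered ring, with two methylene carbons closing it. The one change sits right on the reacting atoms: it is the ring that holds C7 and C9, plus the ketone next to C7. In each member H9-O4 forms, H9-C9 breaks, C7-Se3 breaks, Se3-O4 drops to a single bond and C9-C7 rises to a double bond. The whole step for the 2-oxocyclohexyl member: `C[Se@@:3](=[O:4])[C@H:7]1C(=O)CCC[CH2:9]1>>C[Se:3][OH:4].O=C1CCC[CH:9]=[CH:7]1`. There the reacting atoms form a ring of five atoms at the transition state.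

The forecaster reasoned that a double bond inside a four-membered ring would force the angles at C7 and C9 away from what an alkene carbon wants. The forecaster expected the partly formed double bond of the cyclobutyl member to carry that penalty into the transition state. A six-membered ring should tolerate the double bond without trouble. The new double bond should also conjugate with the ketone carbonyl, and that conjugation should ease the transition state. The forecaster concluded that the 2-oxocyclohexyl member should have the lower barrier, and it guessed a size for the gap.

Barriers are counted from the minimum at the reactant end of the path; unless something else is named they are given in electronic energy, in the gas phase, at ωB97M-V/def2-TZVP//B3LYP-D3(BJ)/def2-SVP. On the direction, the blind forecast that the 2-oxocyclohexyl member would have the lower barrier holds: the barrier in electronic energy above the minimum at the reactant end of the path at ωB97M-V/def2-TZVP//B3LYP-D3(BJ)/def2-SVP in the gas phase for the 2-oxocyclohexyl member, 20.6 kcal/mol, is lower than that for the cyclobutyl member, 29.0 kcal/mol. In the calculation, the barrier in electronic energy above the minimum at the reactant end of the path at ωB97M-V/def2-TZVP//B3LYP-D3(BJ)/def2-SVP in the gas phase of the 2-oxocyclohexyl member lies 8.4 kcal/mol below that of the cyclobutyl member. The blind forecast of 7.0 kcal/mol for the gap by which the 2-oxocyclohexyl member would lie below the other, both barriers taken in electronic energy above the minimum at the reactant end of the path at ωB97M-V/def2-TZVP//B3LYP-D3(BJ)/def2-SVP in the gas phase, came out 1.4 kcal/mol too small, which counts as a hit.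

Now the two transition states, one feature at a time. The charges are IAO charges and the bond orders are of Wiberg's kind, in the IAO basis, at B3LYP-D3(BJ)/def2-SVP. Where does each sit on the path? In the calculation, the transition state is central in both members. The hydrogen transfer comes next, with H9 passing from C9 to O4. In the 2-oxocyclohexyl ring, H9-C9 and H9-O4 are about equally far along at the transition state of the 2-oxocyclohexyl member. In the four-membered ring, H9-C9 and H9-O4 are about equally far along at the transition state of the cyclobutyl member. Take C7-Se3 into the count as well, with H9-C9 and H9-O4: the mean share of their change in bond order that the three forming and breaking bonds have made at the transition state of the 2-oxocyclohexyl member, 44%, is smaller than that at the transition state of the cyclobutyl member, 50%. The two members are about the same in the charge on H9, the charge on O4 and the synchronicity, all at the transition state.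

Where does each step end? The computed ends of the path give this comparison: the reaction energy in electronic energy between the minima at the two ends of the path at ωB97M-V/def2-TZVP//B3LYP-D3(BJ)/def2-SVP in the gas phase for the cyclobutyl member, 2.3 kcal/mol, is higher than that for the 2-oxocyclohexyl member, -11.2 kcal/mol.

Back at the transition state, the two atoms of C7-Se3 can be set beside each other across the pair. At the selenium end, the calculation finds that the charge on Se3 at the transition state of the 2-oxocyclohexyl member, 0.74 e, is more positive than that at the transition state of the cyclobutyl member, 0.69 e. At the carbon end, the charge on C7 at the transition state of the 2-oxocyclohexyl member, -0.17 e, is more negative than that at the transition state of the cyclobutyl member, -0.13 e. Does the charge on C7 at the transition state go along with the barrier in this pair?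

In this pair the lower barrier in electronic energy above the minimum at the reactant end of the path at ωB97M-V/def2-TZVP//B3LYP-D3(BJ)/def2-SVP in the gas phase goes with the more negative charge on C7 at the transition state.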